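Two bonds have to be made in `COC(=O)[C:5](C#N)=[N+:9]=[N-:4].O=C(C(F)(F)F)[CH:2]=[CH2:6]>>COC(=O)[C@@:5]1(C#N)[N:9]=[N:4][CH2:6][C@@H:2]1C(=O)C(F)(F)F`: C5-C2 and N4-C6. C2-C6 drops to a single bond, and C5-N9 drops to a single bond as well. Both reactants enter whole, and every atom of each stands in the product. C5 is the diazo carbon: it carries the ester group and the cyano group and is bonded to N9, the central nitrogen, which in turn is bonded to the terminal nitrogen N4. As drawn, N9 bears a formal positive charge and N4 a formal negative charge. On the alkene, C2 carries the ketone carbonyl with its trifluoromethyl group, and C6 is the methylene end. C5-C2 joins the two substituted carbons and N4-C6 joins the terminal nitrogen to the methylene end, so a five-membered ring closes through C5, N9, N4, C6 and C2. In that ring N9 and N4 are joined by a double bond, the formal charges are gone, and C5 and C2 are stereocentres. The step drawn here, read from left to right, is a 1,3-dipolar cycloaddition of a diazo compound to an alkene.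

The saddle point of this step and the minima on both sides were optimised at B3LYP-D3(BJ)/def2-SVP, and at the saddle point the reacting atoms form a ring of five atoms. M06-2X/6-311+G(d,p) and M06-2X/def2-TZVP enter as single points on those geometries. How high is the barrier to that saddle point? How far does the number differ from level to level, and in which direction? The level is B3LYP-D3(BJ)/def2-SVP in the gas phase, the energies are given in electronic energy and a barrier is counted from the separated molecules, unless something else is named. The two single-point levels differ from each other in basis set, and they come here in the order just named. Turning to the first of them, with B3LYP-D3(BJ)/def2-SVP as the reference, M06-2X/6-311+G(d,p)//B3LYP-D3(BJ)/def2-SVP gives a barrier, counted from the separated molecules, that is 4.7 kcal/mol higher, in electronic energy in the gas phase. Turning to the second, with B3LYP-D3(BJ)/def2-SVP as the reference, M06-2X/def2-TZVP//B3LYP-D3(BJ)/def2-SVP gives a barrier, counted from the separated molecules, that is 7.7 kcal/mol higher, in electronic energy in the gas phase. What, then, are the barriers themselves? Level after level on the same structures (the saddle point and the minima on both sides, from B3LYP-D3(BJ)/def2-SVP), the barrier in electronic energy above the separated molecules in the gas phase reads 13.1 kcal/mol at B3LYP-D3(BJ)/def2-SVP, 17.8 kcal/mol at M06-2X/6-311+G(d,p) and 20.8 kcal/mol at M06-2X/def2-TZVP.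

Now the reaction energies, taken in the same order of levels. The geometry's own level gives a -21.1 kcal/mol reaction energy at B3LYP-D3(BJ)/def2-SVP in the gas phase, in electronic energy, between the separate, relaxed molecules of the two sides. Next comes a -24.4 kcal/mol reaction energy at M06-2X/6-311+G(d,p)//B3LYP-D3(BJ)/def2-SVP in the gas phase, in electronic energy, between the separate, relaxed molecules of the two sides. The third level of the series gives a -20.7 kcal/mol reaction energy at M06-2X/def2-TZVP//B3LYP-D3(BJ)/def2-SVP in the gas phase, in electronic energy, between the separate, relaxed molecules of the two sides.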